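The question is how high the barrier of the step below is and how long its two changing bonds are at the transition state.

The forecaster could see the structures and the bonds that change, and it could see no number of the calculation. The reaction as drawn is `Nc1nccc(-c2sc([C@H]3CCC[N@+:2]3([CH2:9][CH:4]=[CH2:8])[O-:3])nc2-c2cccc(NS(=O)(=O)c3cc(F)ccc3F)c2F)n1>>c1ccc(NS(=O)(c2c(F)ccc(F)c2)=O)c(c1-c1nc([C@@H]2[N:2]([O:3][CH2:8][CH:4]=[CH2:9])CCC2)sc1-c1ccnc(N)n1)F`. The reaction is a [2,3]-sigmatropic shift of an N-allyl amine oxide.

In the reactant N2 is a ring nitrogen with a positive formal charge, and it bears O3, with a negative formal charge, and the allyl group through C9. The ring around N2 carries a thiazole ring at the carbon beside N2. In the product N2 is neutral and O3 bears the allyl group through C8. C8-O3 forms and C9-N2 breaks, while C4-C9 rises to a double bond and C8-C4 becomes single.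

The forecaster reasoned that the loss of the separated charges would give a large driving force. The forecaster judged that the transition state should be early and reactant-like. The forecaster thought the electron-poor thiazole would make N2 a somewhat better leaving centre. The forecaster argued that the oxide oxygen would be strongly nucleophilic here, and that this should keep the barrier down. The forecaster thought that weak internal contacts to the oxide oxygen in the reactant might raise the barrier a little. The forecaster inferred that C8-O3 should be long at the saddle point, well above a normal single bond. The forecaster expected C9-N2 to be stretched there, to a length a little shorter than that of C8-O3.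

For the energies, the scale is gas-phase electronic energy, from the minimum at the start of the path, unless said otherwise. A neural network potential named OrbMol v2 supplied both geometries and energies.

The step as a whole has a reaction energy of -11.0 kcal/mol, between the minima at either end. Its climb comes to a barrier of 22.1 kcal/mol. The blind forecast of 19.0 kcal/mol for the barrier came out 3.1 kcal/mol too low. The path began from one initial conformer.

Now the structure of the saddle point. Bond orders are of Wiberg's kind, taken from GFN2-xTB. The carbon-oxygen and carbon-nitrogen bonds show a bond order of 0.43 for C8-O3 at the saddle point and a bond order of 0.36 for C9-N2. Within the allyl unit stand a bond order of 1.48 for C4-C9 and a bond order of 1.43 for C8-C4.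

The lengths come next. The calculation returns C9-N2 of length 1.52 Å at the reactant end and C9-N2 measuring 2.01 Å in the transition state. The forecast of 1.95 Å for C9-N2 lay 0.06 Å too short. For the carbon-oxygen bond, the optimised structures show C8-O3 measuring 1.43 Å at the product end of the path and C8-O3 measuring 1.95 Å at the saddle point. The forecast of 2.05 Å for C8-O3 proved 0.10 Å too long. The guess that C9-N2 would be shorter than C8-O3 at the saddle point did not hold. The potential mimics ωB97M-V in def2-TZVPD. To agree with DFT on like steps, the energy of the saddle point was lowered by three tenths of a kcal/mol.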